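How far along its path does the saddle point lie when this azide meets this alkyne, and does the step go with others of its kind?

The bonds to be made and broken can be read off `C=CC[N:2]=[N+:3]=[N-:7].FC(F)(F)[C:6]#[CH:5]>>C=CC[n:2]1[n:3][n:7][c:6](C(F)(F)F)[cH:5]1`. N2-C5 forms and N7-C6 forms, so two new bonds join the partners, and no bond between the labelled atoms breaks. The step drawn here, read from left to right, is a 1,3-dipolar cycloaddition of an azide to an alkyne.

Let us take the partners one at a time. The azide, `C=CC[N:2]=[N+:3]=[N-:7]`, is a chain of three nitrogens, N2, N3 and N7, with a formal plus charge on the central N3 and a formal minus charge on the terminal N7. N2 carries the allyl group, joined through its methylene carbon. The carbon-carbon double bond of that group stays as drawn on both sides of the arrow. The alkyne, `[CH:5]#[C:6]C(F)(F)F`, has its triple bond between C5 and C6. C5 is the open end of the alkyne and bears a hydrogen. C6 bears the trifluoromethyl group.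

Now follow the atoms across the arrow. N2, the end of the azide that carries the allyl group, goes to C5, the carbon with the hydrogen. N7, the bare end of the azide, goes to C6, the carbon with the trifluoromethyl group. Each partner is tied to the other at both of its ends.

The product, `C=CC[n:2]1[cH:5][c:6](C(F)(F)F)[n:7][n:3]1`, holds a five-membered ring of three nitrogens and two carbons. In it the allyl group stands on N2, with C5 and its hydrogen as the neighbour on one side and N3 on the other. The trifluoromethyl group stands on C6, between C5 and N7. C5-C6 and N3-N7 both remain as bonds of that ring, and the formal charges on N3 and N7 are gone from the product as drawn.

How far have N2-C5 and N7-C6 come at the saddle point of the path that runs from the two partners to the product?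

Counted from the complex of the two partners, the energies are electronic, at B3LYP-D3(BJ)/def2-SVP in the gas phase; how far a bond has come is measured by the share made of its change in Wiberg bond order from end to end of the path. The step has a barrier of 15.5 kcal/mol and a reaction energy of -75.5 kcal/mol. The saddle point in numbers: N2-C5 2.14 Å (bond order 0.30) and N7-C6 2.25 Å (bond order 0.26). The 145 steps of its class, computed alike, have a median of 22% for how far the two forming bonds have come at the saddle point, and eight of ten lie between 21% and 24%; here it is 21% on the mean: this step lies at the lower edge of that span. Of these steps the half with a reaction energy of -66.6 kcal/mol or under has its saddle points at a median of 21%, the other half at 22%: in this class the two halves do not part clearly; this step is of the more downhill half. Three classes computed alike, in the order of their median reaction energies, each with that median and with the median of how far the bonds have come at its saddle points: this step's class, 145 steps: -66.6 kcal/mol, 22%; a 1,3-dipolar cycloaddition of a diazo compound to an alkene, 657 steps: -23.3 kcal/mol, 34%; an ester pyrolysis (syn elimination of an acid from a carboxylic or carbonic ester), 54 steps: +9.6 kcal/mol, 53%. At the more reliable ωB97M-V/def2-TZVP the median reaction energy for the 1,3-dipolar cycloaddition of a diazo compound to an alkene would be about -31 kcal/mol in place of -23.3 kcal/mol.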